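`[N-:8]=[N+:5]=[O:2].COC(=O)O[CH:3]=[CH2:9]`

The ring in which the bonds change at the saddle point holds five reacting atoms, O2, N5, N8, C9 and C3, in the step `[N-:8]=[N+:5]=[O:2].COC(=O)O[CH:3]=[CH2:9]>>COC(=O)O[C@@H:3]1[O:2][N:5]=[N:8][CH2:9]1`. As drawn, from left to right, this step is a 1,3-dipolar cycloaddition of nitrous oxide to an alkene. In the drawn reactants, N8, N5 and O2 form a chain, while C3 and C9 are the two alkene carbons, and C3 carries an oxygen of the carbonate group. The two new bonds are O2-C3 and N8-C9, and they close the ring of the drawn product. C3-C9 drops to a single bond. O2-N5 drops to a single bond as well.

The saddle point and the minima on both sides were optimised at B3LYP-D3(BJ)/def2-SVP in the gas phase, and every other level here is a single point on those geometries. How high is the barrier to this ring closure? How far does its value differ from level to level for this one saddle point? Throughout, energies are given in electronic energy at B3LYP-D3(BJ)/def2-SVP in the gas phase and a barrier is counted from the separated molecules, unless something else is named.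

For the optimised saddle point, the calculation gives a barrier that comes to 22.9 kcal/mol above the separated molecules, in electronic energy at B3LYP-D3(BJ)/def2-SVP in the gas phase. The first single point yields a barrier that comes to 24.5 kcal/mol above the separated molecules, in electronic energy at B3LYP/6-31G(d)//B3LYP-D3(BJ)/def2-SVP in the gas phase. The second, which keeps the basis set of the optimisation, yields a barrier that comes to 27.1 kcal/mol above the separated molecules, in electronic energy at B3LYP/def2-SVP//B3LYP-D3(BJ)/def2-SVP in the gas phase. A third single point brings a barrier that comes to 27.5 kcal/mol above the separated molecules, in electronic energy at M06-2X/6-311+G(d,p)//B3LYP-D3(BJ)/def2-SVP in the gas phase. The fourth comes out with a barrier that comes to 28.2 kcal/mol above the separated molecules, in electronic energy at ωB97M-V/def2-TZVP//B3LYP-D3(BJ)/def2-SVP in the gas phase.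

What of the energy between the two sides of the step? The optimised minima give a reaction energy of -10.9 kcal/mol between the separate, relaxed molecules of the two sides, in electronic energy at B3LYP-D3(BJ)/def2-SVP in the gas phase. The first single point yields a reaction energy of -12.6 kcal/mol between the separate, relaxed molecules of the two sides, in electronic energy at B3LYP/6-31G(d)//B3LYP-D3(BJ)/def2-SVP in the gas phase. The second has a reaction energy of -7.3 kcal/mol between the separate, relaxed molecules of the two sides, in electronic energy at B3LYP/def2-SVP//B3LYP-D3(BJ)/def2-SVP in the gas phase. The third brings a reaction energy of -17.1 kcal/mol between the separate, relaxed molecules of the two sides, in electronic energy at M06-2X/6-311+G(d,p)//B3LYP-D3(BJ)/def2-SVP in the gas phase. The fourth comes out with a reaction energy of -16.3 kcal/mol between the separate, relaxed molecules of the two sides, in electronic energy at ωB97M-V/def2-TZVP//B3LYP-D3(BJ)/def2-SVP in the gas phase.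

How large is each shift of the barrier against the level of the optimisation? For the first single point, from B3LYP-D3(BJ)/def2-SVP to B3LYP/6-31G(d)//B3LYP-D3(BJ)/def2-SVP the barrier, counted from the separated molecules, rises by 1.6 kcal/mol; both barriers are in electronic energy in the gas phase. The dispersion term comes next: at B3LYP-D3(BJ)/def2-SVP, in electronic energy, the D3(BJ) dispersion term lowers the barrier, counted from the separated molecules, by 4.2 kcal/mol. For the third single point, from B3LYP-D3(BJ)/def2-SVP to M06-2X/6-311+G(d,p)//B3LYP-D3(BJ)/def2-SVP the barrier, counted from the separated molecules, rises by 4.6 kcal/mol; both barriers are in electronic energy in the gas phase. For the fourth, from B3LYP-D3(BJ)/def2-SVP to ωB97M-V/def2-TZVP//B3LYP-D3(BJ)/def2-SVP the barrier, counted from the separated molecules, rises by 5.3 kcal/mol; both barriers are in electronic energy in the gas phase.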